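`O[CH2:6]O.C=[CH:5][N:2](C)O`

The ring of four atoms in which the bonds change at the saddle point is made up of C5, N2, H6 and C6, and the reaction that holds it is drawn as `O[CH2:6]O.C=[CH:5][N:2](C)O>>C=[CH:5][CH:6](O)O.C[NH:2]O`. The class of this step gathers steps that start from two molecules, drawn from a public data set and recomputed at one level, in each of which, as here, a carbon-carbon bond forms, a hydrogen-nitrogen bond forms, a carbon-hydrogen bond breaks and a carbon-nitrogen bond breaks. Of a structure only the changing bonds, and which of them have an atom in common, decide on membership; 10 non-hydrogen atoms is the largest member's size.

One reactant, `O[CH2:6]O`, is methanediol: its single carbon, C6, bears two hydroxyl groups and two hydrogen atoms, and H6 is the named hydrogen. The other reactant, `C=[CH:5][N:2](C)O`, is built around a nitrogen with three substituents: N2 bears a methyl group, a hydroxyl group and a vinyl group, and it holds the vinyl group through C5. C5 is the inner carbon of that vinyl group; it carries one hydrogen atom and a double bond to a methylene end. Both molecules are drawn without formal charges. Between C6 and N2 the step exchanges two partners, H6 and C5. On the side of H6, C6-H6 breaks and H6-N2 forms; on the side of C5, N2-C5 breaks and C6-C5 forms. What is new in `C=[CH:5][CH:6](O)O` is the carbon-carbon bond C6-C5: C6 now bears the vinyl group, two hydroxyl groups and one hydrogen atom. What is new in `C[NH:2]O` is H6-N2: N2 now bears the former H6 where the vinyl group stood, beside its methyl and hydroxyl groups.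

Measured from the separated molecules, the two barriers share one level, B3LYP-D3(BJ)/def2-SVP, which also gave geometries and harmonic frequencies; each gas counts as ideal, 1 atm, 298.15 K; in this class two molecules meet at the saddle point. Zero-point energy, thermal enthalpy and entropy all change on the way up; the first two changes, and minus the temperature times the third, make the electronic barrier a free energy of activation. This step has an electronic barrier of 61.8 kcal/mol; in free energy it stands at 73.6 kcal/mol: a correction of +11.8 kcal/mol. By itself the entropy term is +13.3 kcal/mol: two molecules that moved freely are one unit at the saddle point, and that motion is now vibration. Four in five of 130 counted steps of the class show a correction from +8.3 kcal/mol to +11.2 kcal/mol, median +9.7 kcal/mol; this step's correction lies over that range. A margin of 1.5 kcal/mol around the electronic barrier plus 9.7 kcal/mol took in at least four in five of these steps: keep it for a further step. For this step the sum is 71.5 kcal/mol, the computed barrier 73.6 kcal/mol: a gap of 2.1 kcal/mol, outside the margin.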